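The step as drawn is `C[Se@:6](=[O:1])[CH2:8]/[CH:5]=[CH:2]/c1ccc(C#N)cc1>>C[Se:6][O:1][C@H:2](c1ccc(C#N)cc1)[CH:5]=[CH2:8]`. On the left, Se6 carries a methyl group and the oxygen O1, and it is bonded to the methylene carbon C8. Next to C8 stands C5, joined by a double bond to C2, and C2 bears a benzene ring with a cyano group at the para position. On the right, C2 bears that ring and also holds O1, O1 links to Se6, and C5 and C8 form a vinyl group on C2.

Which bonds change on the way across? C2-O1 forms and C8-Se6 breaks. C5-C8 rises to a double bond, C2-C5 drops to a single bond, and Se6-O1 drops to a single bond. As drawn, from left to right, this step is a [2,3]-sigmatropic rearrangement of an allylic sulfoxide or selenoxide (the Mislow-Evans type). At the saddle point the reacting atoms form a ring of five atoms.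

Where do the structures of this step come from? The saddle point and the minima on both sides were optimised at B3LYP-D3(BJ)/def2-SVP, and each further level in this text is a single point on those structures. Two questions are open: how high is the barrier at the level of the optimisation, and how far does the number differ at each of the others?

The first question comes first. From here on, what follows is electronic energy at B3LYP-D3(BJ)/def2-SVP in the gas phase, with each barrier counted from the reactant at its lowest located minimum, wherever nothing else is named. The step has an 8.2 kcal/mol barrier above the reactant at its lowest located minimum, in electronic energy at B3LYP-D3(BJ)/def2-SVP in the gas phase. Its two ends are separated by a reaction energy of -13.7 kcal/mol between the reactant and the product, each at its lowest located minimum, in electronic energy at B3LYP-D3(BJ)/def2-SVP in the gas phase.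

What does B3LYP/6-31G(d) make of the step? On those geometries the calculation yields a 9.6 kcal/mol barrier above the reactant at its lowest located minimum, in electronic energy at B3LYP/6-31G(d)//B3LYP-D3(BJ)/def2-SVP in the gas phase. For the two ends it yields a reaction energy of -13.6 kcal/mol between the reactant and the product, each at its lowest located minimum, in electronic energy at B3LYP/6-31G(d)//B3LYP-D3(BJ)/def2-SVP in the gas phase. Going from B3LYP-D3(BJ)/def2-SVP to B3LYP/6-31G(d)//B3LYP-D3(BJ)/def2-SVP, in electronic energy in the gas phase, raises the barrier, counted from the reactant at its lowest located minimum, by 1.4 kcal/mol.

And with the basis set changed, at B3LYP/def2-SVP? Here the step has a 9.5 kcal/mol barrier above the reactant at its lowest located minimum, in electronic energy at B3LYP/def2-SVP//B3LYP-D3(BJ)/def2-SVP in the gas phase. Its two ends are separated by a reaction energy of -14.1 kcal/mol between the reactant and the product, each at its lowest located minimum, in electronic energy at B3LYP/def2-SVP//B3LYP-D3(BJ)/def2-SVP in the gas phase. Going from B3LYP-D3(BJ)/def2-SVP to B3LYP/def2-SVP//B3LYP-D3(BJ)/def2-SVP, in electronic energy in the gas phase, raises the barrier, counted from the reactant at its lowest located minimum, by 1.3 kcal/mol.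

One further functional stands open, with its own basis set: what does ωB97X-D/def2-TZVP give? On the same geometries the step has a 17.8 kcal/mol barrier above the reactant at its lowest located minimum, in electronic energy at ωB97X-D/def2-TZVP//B3LYP-D3(BJ)/def2-SVP in the gas phase. For the two ends the calculation yields a reaction energy of -9.3 kcal/mol between the reactant and the product, each at its lowest located minimum, in electronic energy at ωB97X-D/def2-TZVP//B3LYP-D3(BJ)/def2-SVP in the gas phase. Going from B3LYP-D3(BJ)/def2-SVP to ωB97X-D/def2-TZVP//B3LYP-D3(BJ)/def2-SVP, in electronic energy in the gas phase, raises the barrier, counted from the reactant at its lowest located minimum, by 9.6 kcal/mol.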